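The ethyl member is drawn as `CC/[CH:6]=[CH:8]/[CH:4]=[CH2:1].C/[CH:9]=[CH:5]/[N+](=O)[O-]>>CC[C@@H:6]1[CH:8]=[CH:4][CH2:1][C@@H:9](C)[C@@H:5]1[N+](=O)[O-]`, and the methoxy member as `CO/[CH:6]=[CH:8]/[CH:4]=[CH2:1].C/[CH:9]=[CH:5]/[N+](=O)[O-]>>CO[C@H:6]1[CH:8]=[CH:4][CH2:1][C@H:9](C)[C@H:5]1[N+](=O)[O-]`.

Each of the two reactions drawn here, read from left to right, is a Diels-Alder reaction.

A single group distinguishes the two structures: the ethyl member carries an ethyl group on C6, and the methoxy member carries a methoxy group there, attached through its oxygen. The rest of the drawing is common to both members. The first molecule in each is an open-chain diene, with double bonds C1-C4 and C8-C6 joined through the single bond C4-C8, and with C1 as its unsubstituted methylene end. The partner is a nitroalkene, whose double bond C9-C5 has a methyl group on C9 and a nitro group on C5. In both reactions two bonds form, C1-C9 and C6-C5, and no bond breaks. C1-C4, C8-C6 and C9-C5 each drop to a single bond, while C4-C8 rises to a double bond. The changed group therefore sits directly on a reacting atom, at one end of the new bond C6-C5. Each product is a six-membered carbocycle, running C6, C8, C4, C1, C9, C5, with its one ring double bond at C4-C8. Neighbouring stereocentres at C6, C5 and C9 bear the ethyl or methoxy group, the nitro group and the methyl group respectively.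

All barriers here are electronic energies from one level, B3LYP-D3(BJ)/def2-SVP; at 1.0 kcal/mol or less a gap counts as too close to call; a barrier means, for both members, the height above the separated molecules; both media are asked on one set of geometries, optimised in the gas phase.

In the gas phase, the ethyl member has a barrier of 8.2 kcal/mol and the methoxy member one of 6.4 kcal/mol; the methoxy member's is the lower by 1.8 kcal/mol.

The barriers in a conductor-like polarizable continuum model of acetonitrile are 8.1 kcal/mol for the ethyl member and 6.1 kcal/mol for the methoxy member: the two lie 2.0 kcal/mol apart, and the methoxy member has the lower barrier.

With the change of medium the ethyl member's barrier moves by -0.1 kcal/mol and the methoxy member's by -0.3 kcal/mol; with its sign, as the methoxy member's barrier less the ethyl member's, the gap reads -1.8 kcal/mol and then -2.0 kcal/mol: a move of 0.2 kcal/mol.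

With 3,459 pairs of 3,704 reactions of this class counted, barriers move by 0.8 kcal/mol in the median, gaps by 0.4 kcal/mol, each taken without its sign; in eight of ten pairs the gap moves by 1.0 kcal/mol at most; 2,014 of the pairs have a gap that is called in the gas phase: in the conductor-like model of acetonitrile the order is kept in 1,714 of these, turned round in 3 and too close to call in 297; this pair is among those counted.

Where a further pair of the class comes in, the gap in the conductor-like model of acetonitrile is usually found within 1.0 kcal/mol of the gap in the gas phase; the barriers themselves move at least twice as far: 0.8 kcal/mol in the median against 0.4 kcal/mol; what is counted is how the change of medium carries through a pair, not the error of the continuum model.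

The gap of this pair moves by 0.2 kcal/mol, which lies within the 1.0 kcal/mol of eight in ten; the pair's order holds: the methoxy member has the lower barrier in the gas phase and in the conductor-like model of acetonitrile.

How often such an estimate holds was counted on some computed cases of the class; for further cases it may hold less often.

B3LYP-D3(BJ)/def2-SVP puts the gas-phase barriers too low: on the same geometries ωB97M-V/def2-TZVP gives 15.8 kcal/mol for the ethyl member and 14.4 kcal/mol for the methoxy member.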